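Look for the bonds to be made and broken in `CC[C:9]1=[C:3](F)[C:7](=[O:10])[C:4](=[O:8])[O:1]1>>CC[C:9]([C:3](F)=[C:7]=[O:10])=[O:1].[C-:4]#[O+:8]`: O1-C4 breaks, C4-C7 breaks, and you will find no new bond between atoms that were apart. As drawn, from left to right, this step is a loss of carbon monoxide from a furan-2,3-dione to an alpha-oxoketene. Read the left side with me. The reactant is a five-membered ring. C4 carries O8, and the two of them end up as the carbon monoxide on the right. What becomes of the atoms left behind? O1-C9 rises to a double bond, C7-C3 rises to a double bond, and C3-C9 drops to a single bond, while in the departing carbon monoxide C4-O8 rises to a triple bond. The ethyl group on C9 and the fluorine on C3 stay in place.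

Now, how high is the saddle point between these two ends? And when you quote that height, which number do you mean? One saddle point can carry several, all correct, and you will meet them one by one. The setting, unless another is named: electronic energy, ωB97M-V/def2-TZVP//B3LYP-D3(BJ)/def2-SVP, the gas phase; a barrier is measured from the reactant at its lowest located minimum. In that setting the calculation finds a 31.1 kcal/mol barrier in electronic energy above the reactant at its lowest located minimum at ωB97M-V/def2-TZVP//B3LYP-D3(BJ)/def2-SVP in the gas phase.

Is that the only number you can quote? Take the kinds of energy in turn. Zero-point energy is the vibrational energy that a molecule keeps even at absolute zero. With that term included, you have a 28.1 kcal/mol barrier in electronic energy with zero-point energy above the reactant at its lowest located minimum at ωB97M-V/def2-TZVP//B3LYP-D3(BJ)/def2-SVP in the gas phase. Enthalpy comes next, with a 28.9 kcal/mol barrier in enthalpy above the reactant at its lowest located minimum at ωB97M-V/def2-TZVP//B3LYP-D3(BJ)/def2-SVP in the gas phase. What does free energy say? The calculation puts it at a 27.0 kcal/mol barrier in free energy (harmonic, 1 atm) above the reactant at its lowest located minimum at ωB97M-V/def2-TZVP//B3LYP-D3(BJ)/def2-SVP in the gas phase. How do you treat the low modes? One answer is Grimme's, and it leads to a 27.2 kcal/mol barrier in free energy (low modes after Grimme, 1 atm) above the reactant at its lowest located minimum at ωB97M-V/def2-TZVP//B3LYP-D3(BJ)/def2-SVP in the gas phase. And the standard state? Change it, and you arrive at a 27.0 kcal/mol barrier in free energy (harmonic, 1 M) above the reactant at its lowest located minimum at ωB97M-V/def2-TZVP//B3LYP-D3(BJ)/def2-SVP in the gas phase, with a 27.2 kcal/mol barrier in free energy (low modes after Grimme, 1 M) above the reactant at its lowest located minimum at ωB97M-V/def2-TZVP//B3LYP-D3(BJ)/def2-SVP in the gas phase beside it.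

Now keep the same geometries and change the level. What does each one give? The barrier in electronic energy above the reactant at its lowest located minimum in the gas phase, always with the saddle point and the minima on both sides as optimised at B3LYP-D3(BJ)/def2-SVP, comes to 31.8 kcal/mol at B3LYP-D3(BJ)/def2-SVP, 28.2 kcal/mol at B3LYP-D3(BJ)/def2-TZVP, 39.8 kcal/mol at PBE0-D3(BJ)/def2-SVP, 37.3 kcal/mol at ωB97X-D/def2-SVP and 31.1 kcal/mol at ωB97M-V/def2-TZVP. Count each shift against the geometry's own level: from B3LYP-D3(BJ)/def2-SVP to B3LYP-D3(BJ)/def2-TZVP//B3LYP-D3(BJ)/def2-SVP the barrier, counted from the reactant at its lowest located minimum, falls by 3.6 kcal/mol; both barriers are in electronic energy in the gas phase. Take another functional, and from B3LYP-D3(BJ)/def2-SVP to PBE0-D3(BJ)/def2-SVP//B3LYP-D3(BJ)/def2-SVP the barrier, counted from the reactant at its lowest located minimum, rises by 8.0 kcal/mol; both barriers are in electronic energy in the gas phase. And the remaining functional? From B3LYP-D3(BJ)/def2-SVP to ωB97X-D/def2-SVP//B3LYP-D3(BJ)/def2-SVP the barrier, counted from the reactant at its lowest located minimum, rises by 5.5 kcal/mol; both barriers are in electronic energy in the gas phase.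

Where does the step lead? The path closes with a reaction energy in electronic energy between the minima at the two ends of the path at B3LYP-D3(BJ)/def2-SVP in the gas phase that comes to 25.8 kcal/mol. The calculation reports a reaction energy in electronic energy between the minima at the two ends of the path at ωB97M-V/def2-TZVP//B3LYP-D3(BJ)/def2-SVP in the gas phase that comes to 20.2 kcal/mol.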